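The bonds that change are read off this step: `[Ni:5](<-[P:6](C(C)(C)C)(C(C)(C)C)C)([Cl:4])[CH2:1][CH2:3]c1c(OCc2nnc(o2)C)cnn(C(C)(C)C)c1=O>>[NiH:5]<-1(<-[CH:3](=[CH2:1]1)c1c(cnn(c1=O)C(C)(C)C)OCc1oc(nn1)C)([Cl:4])<-[P:6](C(C)(C)C)(C)C(C)(C)C`. In the drawing Ni5-H3 forms, and C3-H3 breaks; C3 joins Ni5 as part of the bound alkene. In kind, the step is a beta-hydride elimination at nickel. At the start Ni5 carries di-tert-butylmethylphosphine and chloride. The alkyl group is attached to Ni5 through C1, and C3 carries a pyridazinone ring with a tert-butyl group on nitrogen and an ether oxygen that leads through a methylene group to a methyl oxadiazole. It is not drawn, but at the start H3 and C3 are already held by Ni5, an agostic contact. The source of both energies and geometries is OrbMol v2, which is a neural network potential. On Ni5, C1 lies opposite P6 at the start and the former H3 opposite Cl4 at the end, and no rearranged form was calculated. All three points were computed with paired spins, as a singlet.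

The forecaster saw the structures, the type of step, the method and a remark on the start, but no number. The forecaster took the start to be well along the path, with a neutral nickel(II) centre already holding the C3-H3 bond against it, and with no rotation or opening of a vacant site required. Only a short motion remained, H3 sliding from C3 onto Ni5 while C1 and C3 became a side-on alkene, and although first-row nickel has compact orbitals and a fairly weak bond to hydride, the stretched agostic bond led the forecaster to a small barrier. The phosphine with its tert-butyl groups was thought to keep the centre low-coordinate and to favour the agostic form, while crowding the substituted alkene a little as C3 moved toward the metal. Phosphorus opposite C1 was taken to weaken that nickel-carbon bond and help the change, and chloride, a weak opposing ligand, seemed to offer H3 a comfortable place. The electron-poor ring on C3 was judged to conjugate with the new alkene and improve back-donation from nickel, yet a nickel-carbon sigma bond plus an agostic contact usually beat a nickel hydride with a bound alkene, which made the step mildly uphill in the forecaster's view. The saddle point was placed late in bond-breaking terms, with the nickel-hydrogen distance only slightly longer than in a finished hydride.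

The calculation gives the geometry first. Ni5-H3 is 1.64 Å before the step, 1.44 Å at the saddle point and 1.45 Å after the step. The guess for Ni5-H3 at the saddle, 1.47 Å, proved 0.03 Å too long. Before the step C3-H3 measures 1.21 Å, and the angle C3-H3-Ni5 is 96° before the step. Before the step Ni5-C3 measures 2.13 Å, and Ni5-C1 goes from 1.88 Å before the step to 2.01 Å at the saddle point. C1-C3 runs from 1.48 Å through 1.39 Å at the saddle point to 1.36 Å. Before the step Ni5-P6 is 2.27 Å, at the transition state 2.18 Å, after the step 2.14 Å, and before the step Ni5-Cl4 is 2.18 Å, at the saddle point 2.22 Å, after the step 2.23 Å. No length is given for C3-H3 in the transition structure, where the method is less sure.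

The energies come next. OrbMol v2 imitates ωB97M-V/def2-TZVPD; a small network taught at that level on like steps corrected its electronic energies. The electronic energies hold no zero-point energy, and a hydrogen moves in this step. The zero is the starting minimum, in gas-phase electronic energy. The path makes a climb of 3.3 kcal/mol to the saddle point. The path began from one starting conformer. The guess of 5.5 kcal/mol for the barrier lay 2.2 kcal/mol too high. Counted from the start, the final form is 2.2 kcal/mol higher. The guess for end minus start, 3.0 kcal/mol, was 0.8 kcal/mol too high. In one direction, forward or back, the barrier is near the error of the method. With zero-point energy the reverse barrier lies under one kcal/mol. The other steps of the cycle were not calculated.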